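What happens, bond by bond, between the two sides of `FC(F)[C:5]#[N+:6][N-:9][CH:4]=[CH2:2]>>FC(F)[C:5]1=[N:6][N:9]=[CH:4][CH2:2]1`?

The reactant `[CH2:2]=[CH:4][N-:9][N+:6]#[C:5]C(F)F` is an open chain: C5 carries a difluoromethyl group and a triple bond to N6, which bears the formal plus charge, while N9 bears the formal minus charge and carries the vinyl group, whose C4 holds one hydrogen and whose end C2 is a methylene.

The step drawn here, read from left to right, is a 1,5-electrocyclisation of an N-vinyl nitrile imine.

The product `FC(F)[C:5]1=[N:6][N:9]=[CH:4][CH2:2]1` is a five-membered ring of three carbons and two nitrogens, with no formal charges. C5-C2 forms as the one new bond, joining C5 to the methylene end. No bond between two atoms is gone. C5-N6 drops to a double bond, N9-C4 rises to a double bond, and C4-C2 drops to a single bond. C2, bonded to C5 and C4, is the one ring atom with four single bonds.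

Each reaction energy is taken between the reactant and the product, each at its lowest located minimum; the energies are electronic, in the gas phase; one set of geometries, optimised at B3LYP-D3(BJ)/def2-SVP, serves both levels. The reaction energy of this step is -49.2 kcal/mol at M06-2X/def2-TZVP, -53.9 kcal/mol at ωB97M-V/def2-TZVP; that is a shift of -4.7 kcal/mol. Within the class, over 133 counted steps, the shift has its median at -5.8 kcal/mol; -6.5 kcal/mol to -5.1 kcal/mol holds eight of ten; among those counted, this step lies over that span. For a further step of this class, the estimate of the reaction energy at ωB97M-V/def2-TZVP is the value at M06-2X/def2-TZVP less 5.8 kcal/mol, allowing 0.7 kcal/mol, as far as that span reaches from the median; such a margin covers the move from one level to the other and says nothing of the error left at the second. Applied to this step, the rule turns -49.2 kcal/mol into -55.0 kcal/mol (less 5.8 kcal/mol), where ωB97M-V/def2-TZVP gives -53.9 kcal/mol, a gap of 1.1 kcal/mol, outside the margin.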